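`O=[C:5]1[CH2:4][C@@:2](C2CCC2)(C(F)(F)F)[O:9]1`

C2 carries a trifluoromethyl group and a cyclobutyl group, and its two remaining bonds run to the ring oxygen O9 and to the methylene carbon C4. C4 bears two hydrogens and stands next to C5, the carbonyl carbon of the lactone, which holds an exocyclic oxygen and is also bonded to O9. The atoms C2, C4, C5 and O9 make up a four-membered ring. The cyclobutyl group is a second four-membered ring, joined to the lactone ring through its single bond to C2. The reaction as drawn is `O=[C:5]1[CH2:4][C@@:2](C2CCC2)(C(F)(F)F)[O:9]1>>O=[C:5]=[CH2:4].FC(F)(F)[C:2](C1CCC1)=[O:9]`. The step drawn here, read from left to right, is a [2+2] cycloreversion of a beta-lactone to a ketene and a carbonyl compound.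

Two ring bonds break, C4-C2 and O9-C5, and they lie on opposite sides of the lactone ring. The other two ring bonds remain as connections between the same atoms: C4-C5 rises to a double bond, and C2-O9 rises to a double bond. The single molecule of the reactant thus gives two molecules. One is ketene, in which C4 is a methylene end and C5 bears a double bond to C4 and a double bond to its oxygen. The other is a ketone, in which O9 is the carbonyl oxygen on C2, and C2 still bears the trifluoromethyl and cyclobutyl groups. The two hydrogens stay on C4, and the bonds within both substituents on C2 stay as drawn. The reactant is drawn with a defined configuration at C2, its one stereocentre; in the ketone, C2 is a carbonyl carbon with three neighbours.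

On geometries from B3LYP-D3(BJ)/def2-SVP throughout: electronic energies in the gas phase, with barriers from the reactant at its lowest located minimum. The barrier of this step: 59.2 kcal/mol at M06-2X/def2-TZVP; 59.4 kcal/mol at ωB97M-V/def2-TZVP; the move, +0.2 kcal/mol. For that change the class's median is +0.7 kcal/mol over 161 steps computed alike; eight of ten lie between +0.1 kcal/mol and +1.6 kcal/mol; this step lies inside that span. What to allow for on a next step of this class computed alike: 0.9 kcal/mol around the barrier at M06-2X/def2-TZVP with the class's median added, as in eight of ten or more of these steps. For this step too the sum came within the allowance: 59.9 kcal/mol, 0.5 kcal/mol from its barrier at ωB97M-V/def2-TZVP.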